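How far along its path does the saddle point of this step lie, and does it stand with the others of its class?

Let us start at the reactant end of the path, before any bond has started to change, where the two molecules stand as drawn: `COC(=O)[N-:7]/[N+:8](C)=[N:6]/C.C[CH:1]=[CH2:2]>>COC(=O)[N:7]1[N:8](C)[N:6](C)[C@H:1](C)[CH2:2]1`. The step drawn here, read from left to right, is a 1,3-dipolar cycloaddition of an azimine to an alkene.

Take the nitrogen molecule, `C/[N:6]=[N+:8](\C)[N-:7]C(=O)OC`, atom by atom. It holds a chain of three nitrogens, with N8 in the middle and N7 and N6 at the ends. N7 carries the formal negative charge and bears the methoxycarbonyl group, a carbonyl carbon with a methoxy group on it. N8 carries the formal positive charge and bears a methyl group. N6 is joined to N8 by the double bond of the drawing, and it bears a methyl group of its own. So every nitrogen of the chain has one substituent.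

Now the other molecule, `[CH2:2]=[CH:1]C`, which is propene. Its double bond runs between C1 and C2. C1 bears one hydrogen and a methyl group. C2 is the methylene end, with two hydrogens and no other group.

Next, compare these with the product, `COC(=O)[N:7]1[CH2:2][C@@H:1](C)[N:6](C)[N:8]1C`. Two new bonds appear in it: N6-C1 forms, and N7-C2 forms. The two ends of the nitrogen chain thus each take one carbon of the alkene, and a five-membered ring of N7, N8, N6, C1 and C2 closes. The pairing as drawn puts the nitrogen with the methoxycarbonyl group on the methylene end, and the nitrogen with the methyl group on the carbon with the methyl group.

Two drawn double bonds change as well. N6-N8 drops to a single bond, and C1-C2 drops to a single bond. The formal charges on N7 and N8 are gone in the product, which is drawn neutral at every atom. Each substituent stays where it was: the methoxycarbonyl group on N7, a methyl group on each of N8 and N6, and a methyl group on C1, which is drawn as a stereocentre in the product. All four bond changes belong to one step, and its saddle point has the endo shape.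

Counted from the complex of the two partners, the energies are electronic, at B3LYP-D3(BJ)/def2-SVP in the gas phase; how far a bond has come is measured by the share made of its change in Wiberg bond order from end to end of the path. The barrier comes to 14.7 kcal/mol, the reaction energy to -30.3 kcal/mol. The saddle point in numbers: N6-C1 2.20 Å (bond order 0.37) and N7-C2 2.06 Å (bond order 0.39). The 202 steps of its class, computed alike, have a median of 39% for how far the two forming bonds have come at the saddle point, and eight of ten lie between 34% and 42%; here it is 39% on the mean: this step lies inside that span. These steps split at their median reaction energy, -29.3 kcal/mol: the more downhill half has its saddle points at a median of 37%, the other half at 39%: in this class the bonds have come less far at the saddle points of the more downhill steps; this step is of the more downhill half. Over 154 classes computed alike the classes' saddle points lie at a median of 26% in the most downhill third of the classes, by their median reaction energies (-108.0 kcal/mol to -35.0 kcal/mol), of 39% in the middle third and of 51% in the third at the uphill end (-10.0 kcal/mol to +38.3 kcal/mol); this step's class, at -29.3 kcal/mol, stands in the middle third; for related steps textbooks know this direction, the more downhill the earlier the saddle point, as the Hammond postulate. A next step of this step's class has 5 points to allow for around the class's median: eight of ten or more of its steps keep within that; less far the more downhill that next step is.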